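`CC(=O)[N-:3]/[N+:2](C)=[N:8]/C.C=CC[CH:9]=[CH2:7]`

Take the bonds N8-C7 and N3-C9 and look for them on each side of this reaction: `CC(=O)[N-:3]/[N+:2](C)=[N:8]/C.C=CC[CH:9]=[CH2:7]>>C=CC[C@@H:9]1[N:3](C(C)=O)[N:2](C)[N:8](C)[CH2:7]1`. The step drawn here, read from left to right, is a 1,3-dipolar cycloaddition of an azimine to an alkene. The left side holds two separate molecules. The azimine, `C/[N:8]=[N+:2](\C)[N-:3]C(C)=O`, is an open chain of three nitrogens, N3, N2 and N8, with a formal negative charge on N3 and a formal positive charge on N2. The alkene, `C=CC[CH:9]=[CH2:7]`, is a chain of five carbons with a double bond at each end, and the one that reacts is C7-C9. The right side holds one molecule, `C=CC[C@H:9]1[CH2:7][N:8](C)[N:2](C)[N:3]1C(C)=O`. Where do the new bonds go? N8-C7 forms at one end of the nitrogen chain, and N3-C9 forms at the other. In the product you count a five-membered ring of three nitrogens and two carbons. And what is lost? No atom parts from any other here: N8-N2 drops to a single bond, and C7-C9 drops to a single bond. The product carries no formal charges. What sits at the reacting atoms? N3 bears an acetyl group and N8 a methyl group. C7 is a methylene end. C9 bears the allyl group and one hydrogen, and in the product it is a stereocentre, drawn with one definite configuration. The geometries, the harmonic frequencies and the energies all come from one level, B3LYP-D3(BJ)/def2-SVP in the gas phase; the class is one in which two molecules become one; both reaction energies are taken between the separate, relaxed molecules of the two sides, the reactant side's energy being taken off the product side's; each species counts as an ideal gas at 1 atm, 298.15 K. The correction of this step is +19.6 kcal/mol: its reaction energy is -52.2 kcal/mol in electronic energy and -32.6 kcal/mol in free energy. By itself the entropy term is +15.8 kcal/mol: of two molecules' translation and rotation only one molecule's is left in the product; the remaining +3.8 kcal/mol of the correction comes from zero-point energy and thermal enthalpy. Across all classes, over 22,021 computed steps in which two molecules become one (none larger than 28 non-hydrogen atoms), the corrections centre on a median of +18.1 kcal/mol, with four in five between +16.1 kcal/mol and +19.7 kcal/mol; so a step of no known class is estimated by its electronic reaction energy plus 18.1 kcal/mol, with 2.0 kcal/mol as the margin. That margin comes from the classes counted, most of them cycloadditions, and does not hold for every class: many steps that join two molecules add only about 15 kcal/mol. +19.0 kcal/mol is the median correction of 232 counted steps of this one class; four in five of them lie from +17.4 kcal/mol to +19.8 kcal/mol; this step lies inside that range. Knowing the class sharpens the estimate: add 19.0 kcal/mol to the electronic reaction energy of a further step to reach the one in free energy, margin 1.6 kcal/mol (how far that range reaches from its median); such a margin covers the correction alone and says nothing of how accurate either reaction energy is. The coarser rule, worked on this step, gives -34.1 kcal/mol where the calculation has -32.6 kcal/mol: 1.5 kcal/mol apart, inside the coarser rule's margin of 2.0 kcal/mol. The class's rule on this step: -52.2 kcal/mol plus 19.0 kcal/mol gives -33.2 kcal/mol, 0.6 kcal/mol from the computed -32.6 kcal/mol, inside the class's margin of 1.6 kcal/mol; the nearer estimate is the class's.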